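`C1CC1[N+:9](=[CH2:4])[O-:2].C[C:7]#[C:3]c1c(F)c(F)c(F)c(F)c1F`

Exam question: what does the group on C3 do to the barrier of this cycloaddition of a nitrone to an alkyne, and what differs at the transition state?

The pentafluorophenyl member is drawn as `C1CC1[N+:9](=[CH2:4])[O-:2].C[C:7]#[C:3]c1c(F)c(F)c(F)c(F)c1F>>C[C:7]1=[C:3](c2c(F)c(F)c(F)c(F)c2F)[CH2:4][N:9](C2CC2)[O:2]1`, and the (methoxycarbonyl)methyl member as `C1CC1[N+:9](=[CH2:4])[O-:2].COC(=O)C[C:3]#[C:7]C>>COC(=O)C[C:3]1=[C:7](C)[O:2][N:9](C2CC2)[CH2:4]1`. The nitrone `[CH2:4]=[N+:9]([O-:2])C1CC1` is the same in both: C4 is a bare methylene end, O2 is the oxygen end, and N9 carries the cyclopropyl group. In both alkynes C7 carries a methyl group. The change sits on C3, an atom that gains a bond. In one member the fluorinated ring is bonded directly to C3, and in the other a methylene group stands between C3 and the ester group. C4-C3 and O2-C7 form, and a five-membered ring closes.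

The forecaster reasoned that the ester would be one saturated carbon away from C3 and could not conjugate with the triple bond. It expected that alkyne to keep a high-lying acceptor orbital. The forecaster thought the attached ring should conjugate with the triple bond. It expected the five fluorines to pull the acceptor orbital down further and to improve the match with the donor orbital of the nitrone. The forecaster concluded that the pentafluorophenyl alkyne should have the lower barrier, and it guessed a size for the gap.

Unless something else is named, barriers are counted from the complex of the two partners and given in electronic energy, in the gas phase, at ωB97M-V/def2-TZVP//B3LYP-D3(BJ)/def2-SVP. Concerning the order of the two members, the blind forecast that the pentafluorophenyl member would have the lower barrier holds: the barrier in electronic energy above the complex of the two partners at ωB97M-V/def2-TZVP//B3LYP-D3(BJ)/def2-SVP in the gas phase for the (methoxycarbonyl)methyl member, 21.0 kcal/mol, is higher than that for the pentafluorophenyl member, 18.4 kcal/mol. The blind forecast of 3.0 kcal/mol for the gap by which the pentafluorophenyl member would lie below the other, both barriers taken in electronic energy above the complex of the two partners at ωB97M-V/def2-TZVP//B3LYP-D3(BJ)/def2-SVP in the gas phase, came out 0.4 kcal/mol too large, which counts as a hit. As the effect of the change on C3, the barrier in electronic energy above the complex of the two partners at ωB97M-V/def2-TZVP//B3LYP-D3(BJ)/def2-SVP in the gas phase of the (methoxycarbonyl)methyl member lies 2.6 kcal/mol above that of the pentafluorophenyl member. The calculation also gives a barrier of 16.1 kcal/mol in electronic energy above the complex of the two partners at B3LYP-D3(BJ)/def2-SVP in the gas phase for the pentafluorophenyl member. Next to it stands a barrier of 18.8 kcal/mol in electronic energy above the complex of the two partners at B3LYP-D3(BJ)/def2-SVP in the gas phase for the (methoxycarbonyl)methyl member.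

The bond to ask about next is C4-C3, which forms at the atom that carries the varied group. The charges are IAO charges and the bond orders are of Wiberg's kind, in the IAO basis, at B3LYP-D3(BJ)/def2-SVP. In the optimised structures, C4-C3 has made 33% of its change in bond order at the transition state of the pentafluorophenyl member, and C4-C3 has made 38% of its change in bond order at the transition state of the (methoxycarbonyl)methyl member. The other forming bond is O2-C7, on the carbon that carries the methyl group. One member allows the two bonds to be set side by side: C4-C3 and O2-C7 are about equally far along at the transition state of the pentafluorophenyl member. Across the pair, the two members are about the same in the share of its change in bond order that O2-C7 has made, the charge on C4 and the charge on O2, all at the transition state. Along the path, the transition state is early in both members. Where the step ends, the reaction energy in electronic energy between the minima at the two ends of the path at ωB97M-V/def2-TZVP//B3LYP-D3(BJ)/def2-SVP in the gas phase for the (methoxycarbonyl)methyl member, -41.8 kcal/mol, is higher than that for the pentafluorophenyl member, -42.9 kcal/mol.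

That leaves the two alkyne carbons. At C3, the atom with the varied group, the charge on C3 at the transition state of the pentafluorophenyl member, -0.14 e, is more negative than that at the transition state of the (methoxycarbonyl)methyl member, -0.11 e. At C7, the atom with the methyl group, the charge on C7 at the transition state of the pentafluorophenyl member, 0.07 e, is more positive than that at the transition state of the (methoxycarbonyl)methyl member, 0.02 e.

Does the charge on C7 go along with the barrier here?

In this pair the lower barrier in electronic energy above the complex of the two partners at ωB97M-V/def2-TZVP//B3LYP-D3(BJ)/def2-SVP in the gas phase goes with the more positive charge on C7 at the transition state.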